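What bonds change in the step `C[C:2]#[N+:4][O-:1].O=C1C=C(F)C(=O)[CH:3]=[CH:8]1>>C[C:2]1=[N:4][O:1][C@H:3]2C(=O)C(F)=CC(=O)[C@@H:8]12`, and how high is its barrier in each computed setting?

Two bonds have to be made, C2-C8 and O1-C3, and no bond has to be broken outright. C8-C3 drops to a single bond and C2-N4 drops to a double bond. N4-O1 is drawn as a single bond on both sides of the arrow.

The partners are the nitrile oxide `C[C:2]#[N+:4][O-:1]` and the fluorinated quinone `O=C1[CH:8]=[CH:3]C(=O)C(F)=C1`. In the first, a methyl group stands on C2, C2 is triply bonded to N4, and N4 is bonded to O1, where the chain ends. N4 carries a formal positive charge and O1 a formal negative one. In the second, C3 and C8 are the two carbons of the ring double bond that bears no fluorine; each carries a hydrogen and each is bonded to a carbonyl carbon. The carbonyl carbon on C3 is the one bonded to the fluorine-bearing carbon. The drawn product joins the oxygen end of the chain to C3 and the carbon end to C8.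

Now count the bonds at each atom in `C[C:2]1=[N:4][O:1][C@H:3]2C(=O)C(F)=CC(=O)[C@@H:8]12`. C2 keeps its methyl group and has a double bond to N4 and a single bond to C8. N4 is neutral as drawn, and so is O1, which now has single bonds to N4 and C3. C3 and C8 each keep their hydrogen and their carbonyl neighbour, and each has four single bonds. C2, N4, O1, C3 and C8 make up a new five-membered ring, fused to the six-membered ring along C8-C3. Both carbonyl groups, the fluorine and the other ring double bond stand as they did in the reactant.

At the transition state the reacting atoms form a ring of five atoms.

No structure was relaxed in a solvent: each number there rests on single points at the gas-phase geometries and is set against the gas phase; energies are electronic, at B3LYP-D3(BJ)/def2-SVP, the barrier counted from the complex of the two partners; 0.5 kcal/mol or less counts as about the same. The calculation gives the step a barrier of 13.5 kcal/mol in the gas phase. In the conductor-like model acetonitrile raises the barrier by 0.2 kcal/mol and toluene raises it by 0.1 kcal/mol: both count as about the same as in the gas phase. In SMD acetonitrile raises the barrier by 0.4 kcal/mol and toluene raises it by 0.7 kcal/mol: the first counts as about the same as in the gas phase. For toluene SMD leaves the barrier 0.6 kcal/mol above the conductor-like model's, the larger of the two gaps between the models. The charges are IAO charges. The labelled atoms are C2, N4 and O1 of the nitrile oxide chain and the ring carbons C3 and C8; at them C2-C8 and O1-C3 form, C8-C3 drops to a single bond, C2-N4 drops to a double bond, and N4-O1 is drawn single on both sides. The labelled atoms bear about as much charge, whatever its sign, at the transition state as at the reactant end of the path. In every 100 steps computed alike whose labelled atoms bear about as much charge, signs aside, at the transition state, acetonitrile in the conductor-like model lowers the barrier in 51, raises it in 16 and leaves it about the same in 33: this step belongs to the 33 with about the same barrier; in SMD acetonitrile leaves this step's barrier about the same.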